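`CC(C)/[CH:7]=[S+:1]/[O-:3].C[CH:2]=[CH2:8]>>CC(C)[C@H:7]1[S:1][O:3][C@@H:2](C)[CH2:8]1`

`CC(C)/[CH:7]=[S+:1]/[O-:3].O=C[CH:2]=[CH2:8]>>CC(C)[C@@H:7]1[S:1][O:3][C@H:2](C=O)[CH2:8]1`

As drawn, from left to right, either reaction is a 1,3-dipolar cycloaddition of a sulfine (a thiocarbonyl oxide) to an alkene.

The sulfine is the same in both the methyl member and the formyl member: a chain of three atoms, C7, S1 and O3, with a double bond from C7 to S1, a formal plus charge on S1 and a formal minus charge on O3. C7 carries an isopropyl group and one hydrogen. The other partner is an alkene, and in both members its double bond runs between C8, a methylene end, and C2, which bears one hydrogen and the varied group. In both reactions two bonds form: C7-C8 and O3-C2. C7-S1 drops to a single bond, and C8-C2 drops to a single bond. No bond breaks outright, and the product carries no formal charges. The one change is the group on C2. In the methyl member the alkene is propene, with a methyl group there; in the formyl member it is acrolein, with a formyl group there. That group sits directly on an atom that takes on a new bond, O3-C2. Each product is a five-membered ring of C7, S1, O3, C2 and C8, with sulfur and oxygen bonded to each other, the isopropyl group on C7 and the member's own group on C2.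

No structure is optimised anew in the solvent model: the geometries are the gas-phase ones; which barrier is the lower is said only for gaps over 1.0 kcal/mol; either member's barrier starts from the separated molecules; electronic energy and the level B3LYP-D3(BJ)/def2-SVP apply to every barrier here. The members are compared by their endo transition states, and the exo ones are left out.

In the gas phase, the methyl member has a barrier of 8.2 kcal/mol and the formyl member one of 7.4 kcal/mol, a gap of 0.8 kcal/mol: too close to call.

The barriers in a conductor-like polarizable continuum model of acetonitrile are 9.6 kcal/mol for the methyl member and 7.6 kcal/mol for the formyl member: the formyl member has the lower barrier, by 2.0 kcal/mol.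

The methyl member's barrier moves by +1.4 kcal/mol from the gas phase to the conductor-like model of acetonitrile, the formyl member's by +0.2 kcal/mol; taken as the formyl member's barrier less the methyl member's, the gap is -0.8 kcal/mol in the gas phase and -2.0 kcal/mol in the conductor-like model of acetonitrile, a move of 1.2 kcal/mol.

Among 436 counted pairs that 356 reactions of the class form, the median size of a barrier's move is 2.2 kcal/mol, that of a gap's move 0.7 kcal/mol; 1.1 kcal/mol or less is the move of eight gaps in ten; where the gap is called in the gas phase, in 297 pairs, the order holds in the conductor-like model of acetonitrile in 252, turns in none and is too close to call in 45; this pair is among those counted.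

As for a further pair of this class, carry the gap over from the gas phase to the conductor-like model of acetonitrile unchanged and allow 1.1 kcal/mol, which covers eight cases of ten; against a gap's 0.7 kcal/mol, a barrier's own median move is 2.2 kcal/mol: twice as much or more; none of these numbers says how accurate the continuum model is.

Worked on this pair: a move of 1.2 kcal/mol, beyond the allowance of 1.1 kcal/mol; the order of the two is too close to call in the gas phase and called in the conductor-like model of acetonitrile, with the formyl member the lower.

How often such an estimate holds was counted on some computed cases of the class; for further cases it may hold less often.

A basis as small as def2-SVP describes oxidised sulfur poorly. B3LYP-D3(BJ)/def2-SVP puts the gas-phase barriers too low: on the same geometries ωB97M-V/def2-TZVP gives 18.6 kcal/mol for the methyl member and 19.0 kcal/mol for the formyl member. In acetonitrile, by the same solvent shifts as above, they become 20.0 kcal/mol for the methyl member and 19.2 kcal/mol for the formyl member, so there the two barriers are too close to rank.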